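Bonds to make and change in `CO[C:5](C)=[C:7]=O.FC(F)[CH:1]=[O:4]>>CO[C@@:5]1(C)[C:7](=O)[O:4][C@@H:1]1C(F)F`: C5-C1 forms, C7-O4 forms, C5-C7 drops to a single bond, and C1-O4 drops to a single bond. The step drawn here, read from left to right, is a [2+2] cycloaddition of a ketene with a carbonyl compound to a beta-lactone. The ketene is the molecule with the chain of double bonds running from C5 through C7 to its terminal oxygen. C5 is the substituted end: it bears a methoxy group and a methyl group and holds no hydrogen. C7 bears nothing beyond C5 and that oxygen, so it has two double bonds and no substituent of its own. The other molecule is difluoroacetaldehyde. Its carbonyl carbon C1 bears one hydrogen and a difluoromethyl group, and its double bond runs to O4, which bears nothing else. Neither molecule has a ring or a formal charge, and neither has a stereocentre as drawn. The pairing is crosswise: the substituted ketene end C5 joins the carbonyl carbon C1, and the middle ketene carbon C7 joins the carbonyl oxygen O4. The terminal oxygen on C7 stays double-bonded to it. The product holds every atom of both molecules. What is new in it is a four-membered ring of C5, C7, O4 and C1, with C7 as a ring carbonyl carbon. C5 now carries the methoxy group, the methyl group, C1 and C7; C1 now carries its hydrogen, the difluoromethyl group, O4 and C5. Both are stereocentres, their relative arrangement fixed by the drawn product. On geometries from B3LYP-D3(BJ)/def2-SVP throughout: electronic energies in the gas phase, with barriers from the separated molecules. This step's barrier is 8.7 kcal/mol at B3LYP-D3(BJ)/def2-SVP and 12.7 kcal/mol at B3LYP-D3(BJ)/def2-TZVP: it moves by +4.0 kcal/mol. The 357 steps of its class computed alike show +3.0 kcal/mol in the median for that change, eight of ten between +2.2 kcal/mol and +4.1 kcal/mol: this step lies inside that span. Add the class's median to a barrier at B3LYP-D3(BJ)/def2-SVP: in eight of ten or more of these steps the sum lay within 1.1 kcal/mol of the barrier at B3LYP-D3(BJ)/def2-TZVP; on a next step of the class allow for as much. Tried on this step: 11.7 kcal/mol expected, 12.7 kcal/mol found at B3LYP-D3(BJ)/def2-TZVP: off by 1.0 kcal/mol, inside the allowance.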